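Let's put both molecules on the board and see what hangs where. In `[CH2:2]=[O:9]` the carbon C2 carries two hydrogens and a double bond to O9. In `C[C:7]([CH3:3])(O)[OH:4]` the carbon C7 carries two hydroxyl groups and two methyl groups. C3 is one of those methyl carbons, and O4, with its hydrogen H4, belongs to one of the hydroxyl groups. The products are `C[C:7](=[O:4])O` and `[CH3:3][CH2:2][OH:9]`, so the methyl group on C3 has to pass from C7 to C2, and H4 from O4 to O9.

We can write the bond changes straight down. C2-C3 forms and O9-H4 forms; C3-C7 breaks and H4-O4 breaks. C7-O4 rises to a double bond, and C2-O9 drops to a single bond. At the saddle point the reacting atoms form a ring of six atoms: C2, C3, C7, O4, H4 and O9.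

The saddle point and the minima on both sides were optimised at B3LYP-D3(BJ)/def2-SVP, and every other level we discuss is a single point on those geometries. How high is this saddle point? And how far does that number differ from level to level?

The level is B3LYP-D3(BJ)/def2-SVP in the gas phase and the energies are given in electronic energy, unless something else is named; a barrier is counted from the separated molecules. For our step the calculation finds a barrier in electronic energy above the separated molecules at B3LYP-D3(BJ)/def2-SVP in the gas phase that comes to 51.9 kcal/mol. Next on the board comes a barrier in electronic energy above the separated molecules at B3LYP/def2-SVP//B3LYP-D3(BJ)/def2-SVP in the gas phase that comes to 56.8 kcal/mol. Beneath it we write a barrier in electronic energy above the separated molecules at M06-2X/def2-TZVP//B3LYP-D3(BJ)/def2-SVP in the gas phase that comes to 60.6 kcal/mol. The last line carries a barrier in electronic energy above the separated molecules at ωB97M-V/def2-TZVP//B3LYP-D3(BJ)/def2-SVP in the gas phase that comes to 62.1 kcal/mol.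

What about the two sides of the reaction themselves? Here we start from a reaction energy in electronic energy between the separate, relaxed molecules of the two sides at B3LYP-D3(BJ)/def2-SVP in the gas phase that comes to -21.3 kcal/mol. Then we have a reaction energy in electronic energy between the separate, relaxed molecules of the two sides at B3LYP/def2-SVP//B3LYP-D3(BJ)/def2-SVP in the gas phase that comes to -22.7 kcal/mol. The next entry is a reaction energy in electronic energy between the separate, relaxed molecules of the two sides at M06-2X/def2-TZVP//B3LYP-D3(BJ)/def2-SVP in the gas phase that comes to -20.2 kcal/mol. Our final entry is a reaction energy in electronic energy between the separate, relaxed molecules of the two sides at ωB97M-V/def2-TZVP//B3LYP-D3(BJ)/def2-SVP in the gas phase that comes to -20.2 kcal/mol.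

Now we return to the barrier and set each level against the geometry's own. We begin with the dispersion term. At B3LYP-D3(BJ)/def2-SVP, in electronic energy, the D3(BJ) dispersion term lowers the barrier, counted from the separated molecules, by 4.9 kcal/mol. In electronic energy in the gas phase, the change from B3LYP-D3(BJ)/def2-SVP to M06-2X/def2-TZVP//B3LYP-D3(BJ)/def2-SVP raises the barrier, counted from the separated molecules, by 8.8 kcal/mol. And for the last level on our board, in electronic energy in the gas phase, the change from B3LYP-D3(BJ)/def2-SVP to ωB97M-V/def2-TZVP//B3LYP-D3(BJ)/def2-SVP raises the barrier, counted from the separated molecules, by 10.2 kcal/mol.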